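Question: for the step below, how high is the barrier at each of four levels of theory, and how far do the barriers and reaction energies differ from level to level?

On the left of `c1ccc([C:5]#[N+:3][S-:7])cc1.CC(C)[C:9]#[CH:8]>>CC(C)[c:9]1[s:7][n:3][c:5](-c2ccccc2)[cH:8]1`, a phenyl ring sits on C5, and C5 is triply bonded to N3, which carries a positive formal charge. Next to N3 stands S7, with a negative formal charge and no other neighbour. In the second molecule, C8 is the end of a triple bond and carries one hydrogen, while its partner C9 carries an isopropyl group. As drawn, from left to right, this step is a 1,3-dipolar cycloaddition of a nitrile sulfide to an alkyne. Two bonds form, C5-C8 and S7-C9. The atoms S7, N3, C5, C8 and C9 end up in a five-membered ring, with the phenyl ring on C5, the hydrogen on C8 and the isopropyl group on C9. The phenyl ring therefore ends on the ring carbon next to N3, and the isopropyl group on the ring carbon next to S7.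

The saddle point between these two sides and the minima on both sides were optimised at B3LYP-D3(BJ)/def2-SVP; every other level in this answer is a single point on those geometries. Three questions are open. How high is the barrier at each level? What reaction energy does each level give? How far does each barrier stand from the value at the geometry's own level?

Unless something else is named, an energy here is an electronic energy at B3LYP-D3(BJ)/def2-SVP in the gas phase and a barrier is counted from the separated molecules. The geometry's own level opens with a 6.8 kcal/mol barrier in electronic energy above the separated molecules at B3LYP-D3(BJ)/def2-SVP in the gas phase. The single point with another basis set comes to a 6.7 kcal/mol barrier in electronic energy above the separated molecules at B3LYP-D3(BJ)/6-31G(d)//B3LYP-D3(BJ)/def2-SVP in the gas phase. Two further single points remain. One of them brings a 12.2 kcal/mol barrier in electronic energy above the separated molecules at M06-2X/6-311+G(d,p)//B3LYP-D3(BJ)/def2-SVP in the gas phase. The other brings an 11.2 kcal/mol barrier in electronic energy above the separated molecules at ωB97M-V/def2-TZVP//B3LYP-D3(BJ)/def2-SVP in the gas phase.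

Now the reaction energies, taken in the same order of levels. The geometry's own level gives a reaction energy of -80.5 kcal/mol in electronic energy between the separate, relaxed molecules of the two sides at B3LYP-D3(BJ)/def2-SVP in the gas phase. With another basis set, the calculation has a reaction energy of -80.8 kcal/mol in electronic energy between the separate, relaxed molecules of the two sides at B3LYP-D3(BJ)/6-31G(d)//B3LYP-D3(BJ)/def2-SVP in the gas phase. The next single point yields a reaction energy of -78.2 kcal/mol in electronic energy between the separate, relaxed molecules of the two sides at M06-2X/6-311+G(d,p)//B3LYP-D3(BJ)/def2-SVP in the gas phase. The last one comes to a reaction energy of -85.9 kcal/mol in electronic energy between the separate, relaxed molecules of the two sides at ωB97M-V/def2-TZVP//B3LYP-D3(BJ)/def2-SVP in the gas phase.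

What remains is the shift of each barrier, again in the same order. With B3LYP-D3(BJ)/def2-SVP as the reference, B3LYP-D3(BJ)/6-31G(d)//B3LYP-D3(BJ)/def2-SVP moves the barrier, counted from the separated molecules, by no more than 0.1 kcal/mol, in electronic energy in the gas phase: the two values count as about the same. With B3LYP-D3(BJ)/def2-SVP as the reference, M06-2X/6-311+G(d,p)//B3LYP-D3(BJ)/def2-SVP gives a barrier, counted from the separated molecules, that is 5.4 kcal/mol higher, in electronic energy in the gas phase. With B3LYP-D3(BJ)/def2-SVP as the reference, ωB97M-V/def2-TZVP//B3LYP-D3(BJ)/def2-SVP gives a barrier, counted from the separated molecules, that is 4.4 kcal/mol higher, in electronic energy in the gas phase.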